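The question: in which two ways can `[CH:1]#[N+:3][NH-:2]` add across the triple bond of `CC(C)(C)OC[C:6]#[CH:8]`, and how do the two transition states and their barriers compare?

Both paths start from these same two molecules, and they differ in which carbon of the triple bond joins which end of the three-atom chain. In that chain, C1 is triply bonded to N3, N3 is bonded to N2, N3 carries the formal positive charge, and N2 carries the formal negative charge and one hydrogen. In the partner, C6 and C8 share the triple bond. C6 bears the methylene carbon that leads through oxygen to the tert-butyl group, and C8 bears a hydrogen.

The path named substituted carbon at nitrogen is drawn as `[CH:1]#[N+:3][NH-:2].CC(C)(C)OC[C:6]#[CH:8]>>CC(C)(C)OC[c:6]1[nH:2][n:3][cH:1][cH:8]1`. Here C1-C8 forms and N2-C6 forms, and the product is `CC(C)(C)OC[c:6]1[cH:8][cH:1][n:3][nH:2]1`, with the substituted ring carbon bonded to N2. The path named substituted carbon at carbon is drawn as `[CH:1]#[N+:3][NH-:2].CC(C)(C)OC[C:6]#[CH:8]>>CC(C)(C)OC[c:6]1[cH:1][n:3][nH:2][cH:8]1`. Here C1-C6 forms and N2-C8 forms, and the product is `CC(C)(C)OC[c:6]1[cH:1][n:3][nH:2][cH:8]1`, with the substituted ring carbon bonded to C1. Each product contains a five-membered ring of three carbons and two nitrogens, and in each one N2 keeps its hydrogen.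

Three questions are open. How far have the new bonds come at each transition state? What barrier does each path have from the common zero? Do the two new bonds keep pace to the same degree on both paths?

Each transition state has a ring of five reacting atoms. To follow the new bonds into it, one convention is needed: by bond order is meant the Wiberg bond order in the IAO basis, at B3LYP-D3(BJ)/def2-SVP. Take the path to `CC(C)(C)OC[c:6]1[cH:8][cH:1][n:3][nH:2]1`, where C1-C8 has made 18% of its change in bond order at the transition state of the substituted carbon at nitrogen path, and N2-C6 has made 13% of its change in bond order. For this pair, the two forming bonds have made 16% of their change in bond order on average.

Now take the path to `CC(C)(C)OC[c:6]1[cH:1][n:3][nH:2][cH:8]1`, where C1-C6 has made 17% of its change in bond order at the transition state of the substituted carbon at carbon path, and N2-C8 has made 16% of its change in bond order. For this pair, the two forming bonds have made 16% of their change in bond order on average. Read bond by bond, C1-C6 and N2-C8 are about equally far along at the transition state of the substituted carbon at carbon path.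

What barrier does each path have? What follows is electronic energy at ωB97M-V/def2-TZVP on geometries from B3LYP-D3(BJ)/def2-SVP in the gas phase, with each barrier counted from the separated molecules, wherever nothing else is named. Both barriers are counted from the same pair of separated molecules, and the calculation places them side by side: the barrier in electronic energy above the separated molecules at ωB97M-V/def2-TZVP//B3LYP-D3(BJ)/def2-SVP in the gas phase on the substituted carbon at carbon path, 6.9 kcal/mol, and that on the substituted carbon at nitrogen path, 7.3 kcal/mol, are about the same. As for the gap, the barrier in electronic energy above the separated molecules at ωB97M-V/def2-TZVP//B3LYP-D3(BJ)/def2-SVP in the gas phase of the substituted carbon at nitrogen path and that of the substituted carbon at carbon path lie 0.4 kcal/mol apart, which counts as about the same.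

The verdict on the two paths is this: the substituted carbon at carbon path and the substituted carbon at nitrogen path lie too close to name a winner.

What sets the two transition states apart? Start with how far the bonds have come overall, where the mean share of their change in bond order that the two forming bonds have made at the transition state of the substituted carbon at carbon path, 16%, and that at the transition state of the substituted carbon at nitrogen path, 16%, are about the same. Then ask how evenly the two new bonds share that progress: the synchronicity at the transition state of the substituted carbon at nitrogen path, 0.85, is smaller than that at the transition state of the substituted carbon at carbon path, 0.96. As for the place of the saddle point along each path, the transition state is early in both paths.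

Now the two products, for which the reaction energy in electronic energy between the separate, relaxed molecules of the two sides at ωB97M-V/def2-TZVP//B3LYP-D3(BJ)/def2-SVP in the gas phase on the substituted carbon at nitrogen path, -114.6 kcal/mol, is lower than that on the substituted carbon at carbon path, -111.5 kcal/mol. Last comes the pair of barriers on the geometries' own footing: the barrier in electronic energy above the separated molecules at B3LYP-D3(BJ)/def2-SVP in the gas phase on the substituted carbon at carbon path, 3.7 kcal/mol, and that on the substituted carbon at nitrogen path, 4.3 kcal/mol, are about the same.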